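At the reactant end of the path two molecules stand side by side, with none of their bonds yet altered. One is `FC(F)(F)[C:6]#[N+:4][O-:1]`, a chain of three reacting atoms in which O1 carries a formal negative charge, N4 a formal positive charge, and C6 bears a trifluoromethyl group. The other is `O=[N+]([O-])/[CH:2]=[CH:8]/C(F)(F)F`, an alkene whose carbon C2 holds the nitro group and whose carbon C8 holds a second trifluoromethyl group. The product is `O=[N+]([O-])[C@H:2]1[O:1][N:4]=[C:6](C(F)(F)F)[C@@H:8]1C(F)(F)F`, a ring of five atoms as drawn, made up of O1, N4, C6, C8 and C2.

Reading the two sides against each other gives the list of changes. C6-C8 forms and O1-C2 forms. The triple bond C6-N4 drops to a double bond, and the double bond C8-C2 drops to a single bond. In the transition state the reacting atoms form a ring of five atoms.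

Three questions are left open by the drawings. How high is the barrier? Where along the path does the transition state lie? How far has each of the two new bonds come at a given point of the path?

Two conventions are needed for what comes next. For the energies, unless something else is named, an energy here is an electronic energy at B3LYP-D3(BJ)/def2-SVP in the gas phase, and a barrier is counted from the complex of the two partners. For the bonding, the charges are IAO charges and the bond orders are of Wiberg's kind, in the IAO basis.

The place to begin looking is the pair of contacts between the ends of the three-atom chain and the two alkene carbons: in the calculation, at 1% of the stretch of the path in which the bonds change the electronic energy at B3LYP-D3(BJ)/def2-SVP in the gas phase is 6.3 kcal/mol above the complex of the two partners, with C6-C8 at 2.55 Å (bond order 0.06), O1-C2 at 2.64 Å (0.05).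

The next thing to look for is the top of the profile. On its position, the transition state lies at 35% of the stretch of the path in which the bonds change, and judged by how far the bond changes have come, the transition state is early. The computed geometry there is given by the corresponding point of the path: at 35% of the stretch of the path in which the bonds change the electronic energy at B3LYP-D3(BJ)/def2-SVP in the gas phase is 12.1 kcal/mol above the complex of the two partners, with C6-C8 at 2.16 Å (bond order 0.32), O1-C2 at 2.34 Å (0.21). The saddle point stands for a barrier in electronic energy above the complex of the two partners at B3LYP-D3(BJ)/def2-SVP in the gas phase that comes to 12.1 kcal/mol. A single-point energy on the same geometry yields a barrier in electronic energy above the complex of the two partners at ωB97M-V/def2-TZVP//B3LYP-D3(BJ)/def2-SVP in the gas phase that comes to 14.6 kcal/mol.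

As to the form of the profile, the path has a single stage.

What remains is the progress of the two new bonds, each taken by itself. For the carbon-carbon contact, C6-C8 reaches half of its change at 46% of the stretch of the path in which the bonds change. For the oxygen-carbon contact, O1-C2 reaches half of its change at 60% of that stretch.

Beyond both of these marks the ring can be inspected once again, on the product side of the path, with attention to the same two distances and their bond orders: at 74% of the stretch of the path in which the bonds change the electronic energy at B3LYP-D3(BJ)/def2-SVP in the gas phase is 8.9 kcal/mol below the complex of the two partners, with C6-C8 at 1.68 Å (bond order 0.85), O1-C2 at 1.92 Å (0.64).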